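The forecaster could see the drawn structures, the bonds that change, the level and the medium; it could see no number of the calculation. The step is drawn as `c1ccc([N+:2](=[CH2:4])[O-:1])cc1.FC(F)(F)[CH:6]=[CH2:3]>>FC(F)(F)[C@@H:6]1[O:1][N:2](c2ccccc2)[CH2:4][CH2:3]1`. As drawn, from left to right, this step is a 1,3-dipolar cycloaddition of a nitrone to an alkene. Partner A is `[CH2:4]=[N+:2]([O-:1])c1ccccc1`, which bears O1, N2 and C4, and partner B is `[CH2:3]=[CH:6]C(F)(F)F`, which bears C3 and C6.

What can be read off the drawing? In partner A, C4 is a methylene end, double-bonded to N2. N2 carries a formal positive charge and bears the phenyl ring and O1, which carries a formal negative charge. In partner B, C3 is a methylene end, double-bonded to C6, and C6 bears the trifluoromethyl group. Two bonds form, C4-C3 and O1-C6. C4-N2 drops to a single bond and C3-C6 drops to a single bond. The product holds a ring of five atoms: O1, N2, C4, C3 and C6.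

What should the forming bonds look like at the transition state? The forecaster assumed that the trifluoromethyl group would draw electron density from C6 and leave the alkene electron poor. It thought that partner A would be a reasonably nucleophilic dipole at C4, which is probably mistaken, since the nucleophilic end of a nitrone is the oxygen. The forecaster reasoned that C3 would be the less hindered and more accessible site for the new carbon-carbon bond. The forecaster argued that O1 would be a smaller and more flexible terminus, able to reach the substituted carbon C6. The forecaster concluded that C4-C3 would be the shorter forming bond at the transition state, and that O1-C6 would trail it.

How far along should the transition state stand? The forecaster pictured both forming bonds as still long relative to the product. It pictured the forming ring as only partly developed. The forecaster concluded that the transition state would be central.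

How high should the barrier be? The forecaster judged the trifluoromethyl group to be only mildly activating for a nitrone. It expected the free-energy barrier to carry the loss of translational and rotational entropy as well.

With that set down, the calculation can take these questions one at a time, beginning with the shape of the path. The path has a single stage. The transition state is exo, and its reacting atoms form a ring of five atoms. The saddle point shows a single imaginary frequency of 345i cm-1.

What are the two forming distances there? The optimised structure has C4-C3 at 2.17 Å at the transition state. The forecast of 2.20 Å for C4-C3 was 0.03 Å too long, which counts as a hit. On the oxygen side stands O1-C6 at 2.20 Å. The forecast of 2.35 Å for O1-C6 was 0.15 Å too long, which counts as a hit. C4-C3 makes up 74% of the stretching of the two forming bonds in the imaginary mode, and O1-C6 makes up 26% of the stretching of the two forming bonds in the imaginary mode. The path ends with C4-C3 at 1.54 Å at the product end of the path and O1-C6 at 1.44 Å.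

Now the electrons in these bonds. Charges are IAO charges and bond orders are Wiberg bond orders in the IAO basis, at B3LYP-D3(BJ)/def2-SVP. The computed structure carries a bond order of 0.39 for C4-C3 at the transition state and a bond order of 0.28 for O1-C6. The bonds already drawn in the two partners stand at a bond order of 1.35 for C4-N2, a bond order of 1.56 for C3-C6 and a bond order of 1.24 for N2-O1. C4-C3 has made 37% of its change in bond order, and O1-C6 has made 28% of its change in bond order. The two forming bonds have made 32% of their change in bond order on average. The blind forecast that the transition state would be central does not hold: the transition state is early.

Energies are the last question. What follows is free energy (low modes after Grimme, 1 M) at ωB97M-V/def2-TZVP on geometries from B3LYP-D3(BJ)/def2-SVP in the gas phase, with each barrier counted from the separated molecules, wherever nothing else is named.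

What do the frontier orbitals of the two partners offer? They start from the HOMO of partner A at -6.2 eV at B3LYP-D3(BJ)/def2-SVP and the HOMO of partner B at -8.4 eV at B3LYP-D3(BJ)/def2-SVP. The gap from the HOMO of partner B to the LUMO of partner A at B3LYP-D3(BJ)/def2-SVP, 6.8 eV, is larger than the gap from the HOMO of partner A to the LUMO of partner B at B3LYP-D3(BJ)/def2-SVP, 5.3 eV. As for the charge on the two partners, partner A has given up 0.04 e of charge at the transition state, and partner B has taken up 0.04 e of charge at the transition state.

Bending both partners into the shape of the saddle point has a price. The electronic distortion energy of partner A at B3LYP-D3(BJ)/def2-SVP in the gas phase, 9.7 kcal/mol, is larger than that of partner B, 7.0 kcal/mol. Against that price stands an electronic interaction energy of -16.3 kcal/mol between the two distorted partners at the transition state at B3LYP-D3(BJ)/def2-SVP in the gas phase.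

What remains is the overall balance and the height of the climb. The step as a whole comes with a reaction energy that comes to -24.0 kcal/mol in free energy (low modes after Grimme, 1 M) between the separate, relaxed molecules of the two sides at ωB97M-V/def2-TZVP//B3LYP-D3(BJ)/def2-SVP in the gas phase. For the climb, the calculation arrives at a barrier that comes to 19.8 kcal/mol in free energy (low modes after Grimme, 1 M) above the separated molecules at ωB97M-V/def2-TZVP//B3LYP-D3(BJ)/def2-SVP in the gas phase. The blind forecast of 26.0 kcal/mol for the barrier in free energy (low modes after Grimme, 1 M) above the separated molecules at ωB97M-V/def2-TZVP//B3LYP-D3(BJ)/def2-SVP in the gas phase was 6.2 kcal/mol too high.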